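The step as drawn is `C/[CH:2]=[N+:7](/C)[O-:4].CC(C)/[CH:9]=[CH:6]\C>>CC(C)[C@H:9]1[O:4][N:7](C)[C@@H:2](C)[C@H:6]1C`. In the first molecule, C2 carries a methyl group and a hydrogen, while N7 carries a methyl group and O4. In its partner, C9 carries an isopropyl group and C6 carries a methyl group.

The step drawn here, read from left to right, is a 1,3-dipolar cycloaddition of a nitrone to an alkene.

Which bonds must change? C2-C6 forms, and O4-C9 forms as well. C2-N7 drops to a single bond, and so does C6-C9. In the product, C2, C6, C9, O4 and N7 make up a ring of five atoms, with the isopropyl group still on C9 and the methyl groups still on C2, C6 and N7.

Where was the geometry found? The exo saddle point and the minima on both sides were optimised at B3LYP-D3(BJ)/def2-SVP, and the three other levels are single points on those geometries. What does each of them do to the barrier, and how high is the barrier at each one?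

Unless something else is named, an energy here is an electronic energy at B3LYP-D3(BJ)/def2-SVP in the gas phase and a barrier is counted from the separated molecules.

One level keeps the basis set of the geometry's own level and changes the functional. What does that step do to the barrier? Set against B3LYP-D3(BJ)/def2-SVP, PBE0-D3(BJ)/def2-SVP//B3LYP-D3(BJ)/def2-SVP moves the barrier, counted from the separated molecules, by 0.6 kcal/mol: the two values count as about the same; both barriers are in electronic energy in the gas phase.

Two further levels differ from the geometry's own level in both functional and basis set. What does the first of them do? Set against B3LYP-D3(BJ)/def2-SVP, M06-2X/def2-TZVP//B3LYP-D3(BJ)/def2-SVP raises the barrier, counted from the separated molecules, by 6.3 kcal/mol; both barriers are in electronic energy in the gas phase.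

And the second? Set against B3LYP-D3(BJ)/def2-SVP, ωB97X-D/def2-TZVP//B3LYP-D3(BJ)/def2-SVP raises the barrier, counted from the separated molecules, by 7.7 kcal/mol; both barriers are in electronic energy in the gas phase.

Now the barriers themselves, in the same order. The calculation starts from an 11.1 kcal/mol barrier above the separated molecules, in electronic energy at B3LYP-D3(BJ)/def2-SVP in the gas phase. Beside it stands a 10.5 kcal/mol barrier above the separated molecules, in electronic energy at PBE0-D3(BJ)/def2-SVP//B3LYP-D3(BJ)/def2-SVP in the gas phase. Next comes a 17.4 kcal/mol barrier above the separated molecules, in electronic energy at M06-2X/def2-TZVP//B3LYP-D3(BJ)/def2-SVP in the gas phase. The fourth value is an 18.8 kcal/mol barrier above the separated molecules, in electronic energy at ωB97X-D/def2-TZVP//B3LYP-D3(BJ)/def2-SVP in the gas phase.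

What of the whole step, from the two reactants to the product with its new ring? The step carries a -28.8 kcal/mol reaction energy between the separate, relaxed molecules of the two sides, in electronic energy at B3LYP-D3(BJ)/def2-SVP in the gas phase. Beside it stands a -35.4 kcal/mol reaction energy between the separate, relaxed molecules of the two sides, in electronic energy at PBE0-D3(BJ)/def2-SVP//B3LYP-D3(BJ)/def2-SVP in the gas phase. Next comes a -31.2 kcal/mol reaction energy between the separate, relaxed molecules of the two sides, in electronic energy at M06-2X/def2-TZVP//B3LYP-D3(BJ)/def2-SVP in the gas phase. The fourth value is a -28.8 kcal/mol reaction energy between the separate, relaxed molecules of the two sides, in electronic energy at ωB97X-D/def2-TZVP//B3LYP-D3(BJ)/def2-SVP in the gas phase.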